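Which bonds have to be made and broken when these two molecules join into one, and what does that step come to in energy?

Start with the bonds, reading their atom labels off the reaction as drawn: `C[N+:9](=[CH2:5])[N-:7]C(=O)C(F)(F)F.Br[C:8]#[CH:6]>>C[N:9]1[CH2:5][C:8](Br)=[CH:6][N:7]1C(=O)C(F)(F)F`.

The step drawn here, read from left to right, is a 1,3-dipolar cycloaddition of an azomethine imine to an alkyne.

Two bonds form, C5-C8 and N7-C6, and each of them links one molecule to the other. No bond breaks outright. C5-N9 is a double bond on the left and drops to a single bond. C8-C6 is a triple bond on the left and a double bond on the right.

Now take the molecules one at a time, keeping your eye on the labels. The nitrogen-containing reactant `[CH2:5]=[N+:9](C)[N-:7]C(=O)C(F)(F)F` is neutral overall but has two formal charges, plus on N9 and minus on N7. Its reacting carbon, C5, is a methylene carbon. The trifluoroacetyl group stands on N7, and a methyl group stands on N9. The other reactant, `[CH:6]#[C:8]Br`, is bromoacetylene: C8 bears the bromine and C6 bears the hydrogen. C5 therefore bonds to the carbon with the bromine, and N7 bonds to the carbon with the hydrogen.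

The product `C[N:9]1[CH2:5][C:8](Br)=[CH:6][N:7]1C(=O)C(F)(F)F` is a single molecule with a five-membered ring. Neither N9 nor N7 bears a formal charge in it.

Each reaction energy is the difference between the separate, relaxed molecules of the two sides: what the product side has, less what the reactant side has; in this class two molecules become one; everything here is at B3LYP-D3(BJ)/def2-SVP in the gas phase, the geometries and harmonic frequencies too; each species counts as an ideal gas at 1 atm, 298.15 K. The electronic reaction energy of this step, -66.2 kcal/mol, becomes -49.0 kcal/mol in free energy: the correction amounts to +17.2 kcal/mol. +14.2 kcal/mol is the entropy term by itself: two freely moving molecules have become one, which trades translation and rotation for vibration; beside the entropy term stands +3.0 kcal/mol of zero-point energy and thermal enthalpy. Class aside, over 22,021 computed steps in which two molecules become one, none larger than 28 non-hydrogen atoms, the median of the corrections is +18.1 kcal/mol and four in five fall between +16.1 kcal/mol and +19.7 kcal/mol; so a step of no known class is estimated by its electronic reaction energy plus 18.1 kcal/mol, with 2.0 kcal/mol as the margin. That count is mostly of cycloadditions, though, and a whole class of any kind can lie outside its margin, often at about 15 kcal/mol. Counting this class alone, 137 steps give a median correction of +18.1 kcal/mol, four in five between +16.6 kcal/mol and +19.4 kcal/mol; the step told here stands inside that range. The finer rule puts the reaction energy in free energy of a further step of the class at its electronic reaction energy plus 18.1 kcal/mol, margin 1.5 kcal/mol, as far as that range reaches from the median; a margin here is on the correction alone, not on the reaction energy's own accuracy. The coarser rule, worked on this step, gives -48.1 kcal/mol where the calculation has -49.0 kcal/mol: 0.9 kcal/mol apart, inside the coarser rule's margin of 2.0 kcal/mol. Worked with the class's median, -66.2 kcal/mol plus 18.1 kcal/mol comes to -48.1 kcal/mol, 0.9 kcal/mol from the computed -49.0 kcal/mol, inside the class's margin of 1.5 kcal/mol; on this step neither rule is the closer.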